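Read from the drawn structures, the first reactant, `CC[CH:7]=[N+:1]=[N-:3]`, carries an ethyl group on C7, and C7 is joined through N1 to the terminal N3, with a formal positive charge on N1 and a formal negative charge on N3. The other reactant, `C/[CH:2]=[CH:9]/C=O`, has a methyl group on C2 and an aldehyde group on C9. In the product `CC[C@@H:7]1[N:1]=[N:3][C@@H:9](C=O)[C@@H:2]1C` the ethyl-bearing C7 is joined to the methyl-bearing C2, and N3 is joined to the aldehyde-bearing C9. Two new bonds are therefore needed: C7-C2 forms and N3-C9 forms. As drawn, C7-N1 drops to a single bond and C2-C9 drops to a single bond, while the two nitrogen atoms remain doubly bonded in the product, now with no formal charges. The labelled reaction is `CC[CH:7]=[N+:1]=[N-:3].C/[CH:2]=[CH:9]/C=O>>CC[C@@H:7]1[N:1]=[N:3][C@@H:9](C=O)[C@@H:2]1C`. At the saddle point the reacting atoms form a ring of five atoms, and the aldehyde carbonyl group is s-cis to the reacting C2-C9 double bond.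

What the drawing leaves open is the energy. How high is the saddle point above the two separate reactants, and how does that number depend on the level at which it is evaluated? A convention is needed before any value is quoted: barriers are counted from the separated molecules; unless something else is named they are given in electronic energy, in the gas phase, at B3LYP-D3(BJ)/def2-SVP. All stationary points were optimised at that level, and every other level enters as a single point on those structures.

At the level of the geometries, the cycloaddition has a 5.6 kcal/mol barrier in electronic energy above the separated molecules at B3LYP-D3(BJ)/def2-SVP in the gas phase. Its companion quantity is a reaction energy in electronic energy between the separate, relaxed molecules of the two sides at B3LYP-D3(BJ)/def2-SVP in the gas phase that comes to -28.8 kcal/mol.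

The next level to consider shares part of its name with the first, and it yields a 13.1 kcal/mol barrier in electronic energy above the separated molecules at B3LYP/6-31G(d)//B3LYP-D3(BJ)/def2-SVP in the gas phase. In terms of the difference, set against B3LYP-D3(BJ)/def2-SVP, B3LYP/6-31G(d)//B3LYP-D3(BJ)/def2-SVP raises the barrier, counted from the separated molecules, by 7.6 kcal/mol, both in electronic energy in the gas phase. For the two sides of the reaction this level returns a reaction energy in electronic energy between the separate, relaxed molecules of the two sides at B3LYP/6-31G(d)//B3LYP-D3(BJ)/def2-SVP in the gas phase that comes to -23.8 kcal/mol.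

A further level of the series assigns the same step a 7.3 kcal/mol barrier in electronic energy above the separated molecules at PBE0-D3(BJ)/def2-TZVP//B3LYP-D3(BJ)/def2-SVP in the gas phase. Here set against B3LYP-D3(BJ)/def2-SVP, PBE0-D3(BJ)/def2-TZVP//B3LYP-D3(BJ)/def2-SVP raises the barrier, counted from the separated molecules, by 1.7 kcal/mol, both in electronic energy in the gas phase.

Three levels with related names remain. On the basis set of the geometry optimisation the result is an 8.3 kcal/mol barrier in electronic energy above the separated molecules at ωB97X-D/def2-SVP//B3LYP-D3(BJ)/def2-SVP in the gas phase, and set against B3LYP-D3(BJ)/def2-SVP, ωB97X-D/def2-SVP//B3LYP-D3(BJ)/def2-SVP raises the barrier, counted from the separated molecules, by 2.8 kcal/mol, both in electronic energy in the gas phase. With the other basis set of this pair one obtains a 9.2 kcal/mol barrier in electronic energy above the separated molecules at ωB97X-D/6-311+G(d,p)//B3LYP-D3(BJ)/def2-SVP in the gas phase, and set against B3LYP-D3(BJ)/def2-SVP, ωB97X-D/6-311+G(d,p)//B3LYP-D3(BJ)/def2-SVP raises the barrier, counted from the separated molecules, by 3.6 kcal/mol, both in electronic energy in the gas phase. The final entry of the series is a 9.5 kcal/mol barrier in electronic energy above the separated molecules at ωB97M-V/def2-TZVP//B3LYP-D3(BJ)/def2-SVP in the gas phase. For this entry, set against B3LYP-D3(BJ)/def2-SVP, ωB97M-V/def2-TZVP//B3LYP-D3(BJ)/def2-SVP raises the barrier, counted from the separated molecules, by 4.0 kcal/mol, both in electronic energy in the gas phase.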